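The diazo compound `CC[CH:1]=[N+:4]=[N-:2]` and the alkyne `C[C:6]#[C:9]CC` carry their substituents directly on the atoms that react. In the diazo compound, C1 bears an ethyl group and a hydrogen. In the alkyne, C9 bears an ethyl group and C6 bears a methyl group. The drawn reaction is `CC[CH:1]=[N+:4]=[N-:2].CC[C:9]#[C:6]C>>CC[C@@H:1]1[N:4]=[N:2][C:6](C)=[C:9]1CC`. C1-C9 and N2-C6 are the two bonds that form, and they close a five-membered ring of C1, N4, N2, C6 and C9. In that ring, C9-C6, a triple bond in the alkyne, is drawn as a double bond, C1-N4 drops from a double to a single bond, and N2 and N4 stay joined by a double bond. The comparison partner is `[CH2:1]=[N+:4]=[N-:2]`, in which C1 bears two hydrogens. The alkyne is unchanged, and the product is `CC[C:9]1=[C:6](C)[N:2]=[N:4][CH2:1]1`. The one change thus sits on an atom that gains a bond, and the partner of that atom, C9, carries an ethyl group of its own.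

From the structures one would expect two effects to pull against each other. The forecaster reasoned that an ethyl group on C1 should make the diazo compound the stronger nucleophile toward the alkyne. It argued that the groups on C1 and C9 would sit close together in the transition state. An ethyl group on C1 would then add a contact absent from the hydrogen member. The forecaster concluded that this penalty would outweigh the nucleophilic gain, and it expected the hydrogen member to have the lower barrier by a stated gap.

Unless something else is named, barriers are counted from the separated molecules and given in electronic energy, in the gas phase, at ωB97M-V/def2-TZVP//B3LYP-D3(BJ)/def2-SVP. The blind forecast that the hydrogen member would have the lower barrier does not hold: the barrier in electronic energy above the separated molecules at ωB97M-V/def2-TZVP//B3LYP-D3(BJ)/def2-SVP in the gas phase for the ethyl member, 17.1 kcal/mol, is lower than that for the hydrogen member, 19.5 kcal/mol. Concerning the size of the gap, the blind forecast of 2.0 kcal/mol for the gap by which the hydrogen member would lie below the other, both barriers taken in electronic energy above the separated molecules at ωB97M-V/def2-TZVP//B3LYP-D3(BJ)/def2-SVP in the gas phase, came out 4.4 kcal/mol too large. For the change at C1 itself, the barrier in electronic energy above the separated molecules at ωB97M-V/def2-TZVP//B3LYP-D3(BJ)/def2-SVP in the gas phase of the ethyl member lies 2.4 kcal/mol below that of the hydrogen member.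

The two transition states are the next place to look. Charges are IAO charges and bond orders are Wiberg bond orders in the IAO basis, at B3LYP-D3(BJ)/def2-SVP. Across the pair, the transition state is early in both members. The atom that carries the change is C1, and there the charge on C1 at the transition state of the hydrogen member, -0.29 e, is more negative than that at the transition state of the ethyl member, -0.13 e. The two members are about the same in the mean share of their change in bond order that the two forming bonds have made, the charge on N2, the charge on C9, the charge on C6 and the synchronicity, all at the transition state.

The step ends at the five-membered ring, and for that end point the reaction energy in electronic energy between the separate, relaxed molecules of the two sides at ωB97M-V/def2-TZVP//B3LYP-D3(BJ)/def2-SVP in the gas phase for the ethyl member, -58.8 kcal/mol, is lower than that for the hydrogen member, -55.7 kcal/mol. For the method that supplied the geometries, the barrier in electronic energy above the separated molecules at B3LYP-D3(BJ)/def2-SVP in the gas phase for the ethyl member, 13.7 kcal/mol, is lower than that for the hydrogen member, 16.2 kcal/mol.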